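As drawn, `N#C[C:2](/[CH:1]=[CH:4]\[CH3:7])=[O:9]>>N#C/[C:2](=[CH:1]/[CH:4]=[CH2:7])[OH:9]` starts from a chain in which a methyl group, C7, stands on C4 at one end of a carbon-carbon double bond, while C1 at the other end of that bond carries the carbonyl group of C2 and O9. The carbonyl carbon C2 also bears a cyano group, which stays in place on both sides of the drawing. The hydrogen H7 begins on the methyl carbon and ends on the oxygen. H7-C7 breaks and H7-O9 forms. Along the chain, the drawing shows C7-C4 and C1-C2 each rising to a double bond, while C4-C1 and C2-O9 each drop to a single bond. The step drawn here, read from left to right, is a [1,5] sigmatropic shift of hydrogen from a methyl group, cis to the carbonyl group, to the oxygen of an enone or enal, giving a dienol.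

The saddle point and the minima on both sides were optimised at B3LYP-D3(BJ)/def2-SVP, and each of the other levels named below is a single point on those structures. Two questions stay open. How high does this saddle point lie above the reactant, and how far does that number differ from one level to the next? What separates the reactant from the product in energy at each of these levels?

Throughout, the level is B3LYP-D3(BJ)/def2-SVP in the gas phase, the energies are given in electronic energy and a barrier is counted from the reactant at its lowest located minimum, unless something else is named. The calculation gives a barrier of 27.6 kcal/mol above the reactant at its lowest located minimum, in electronic energy at B3LYP-D3(BJ)/def2-SVP in the gas phase. The first single point keeps the method of the optimisation and changes the basis set, which brings a barrier of 28.5 kcal/mol above the reactant at its lowest located minimum, in electronic energy at B3LYP-D3(BJ)/def2-TZVP//B3LYP-D3(BJ)/def2-SVP in the gas phase. A second level on that basis set yields a barrier of 26.2 kcal/mol above the reactant at its lowest located minimum, in electronic energy at PBE0-D3(BJ)/def2-TZVP//B3LYP-D3(BJ)/def2-SVP in the gas phase. A third level on the same basis set comes to a barrier of 30.5 kcal/mol above the reactant at its lowest located minimum, in electronic energy at ωB97M-V/def2-TZVP//B3LYP-D3(BJ)/def2-SVP in the gas phase. The remaining two levels share another basis set, and the first of them has a barrier of 29.9 kcal/mol above the reactant at its lowest located minimum, in electronic energy at M06-2X/6-311+G(d,p)//B3LYP-D3(BJ)/def2-SVP in the gas phase. The second of that pair has a barrier of 31.1 kcal/mol above the reactant at its lowest located minimum, in electronic energy at ωB97X-D/6-311+G(d,p)//B3LYP-D3(BJ)/def2-SVP in the gas phase.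

Now the reaction energies, taken in the same order of levels. The optimisation level itself has a reaction energy of 6.2 kcal/mol between the reactant and the product, each at its lowest located minimum, in electronic energy at B3LYP-D3(BJ)/def2-SVP in the gas phase. The single point with the same method brings a reaction energy of 4.5 kcal/mol between the reactant and the product, each at its lowest located minimum, in electronic energy at B3LYP-D3(BJ)/def2-TZVP//B3LYP-D3(BJ)/def2-SVP in the gas phase. The second level on that basis set yields a reaction energy of 4.0 kcal/mol between the reactant and the product, each at its lowest located minimum, in electronic energy at PBE0-D3(BJ)/def2-TZVP//B3LYP-D3(BJ)/def2-SVP in the gas phase. The third comes to a reaction energy of 5.7 kcal/mol between the reactant and the product, each at its lowest located minimum, in electronic energy at ωB97M-V/def2-TZVP//B3LYP-D3(BJ)/def2-SVP in the gas phase. The pair on the other basis set has a reaction energy of 3.6 kcal/mol between the reactant and the product, each at its lowest located minimum, in electronic energy at M06-2X/6-311+G(d,p)//B3LYP-D3(BJ)/def2-SVP in the gas phase. Its second member has a reaction energy of 6.2 kcal/mol between the reactant and the product, each at its lowest located minimum, in electronic energy at ωB97X-D/6-311+G(d,p)//B3LYP-D3(BJ)/def2-SVP in the gas phase.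

What remains is the distance of each barrier from the value at the level of the optimisation, again in the same order. With the method of the optimisation kept, going from B3LYP-D3(BJ)/def2-SVP to B3LYP-D3(BJ)/def2-TZVP//B3LYP-D3(BJ)/def2-SVP, in electronic energy in the gas phase, moves the barrier, counted from the reactant at its lowest located minimum, by 0.9 kcal/mol: the two values count as about the same. For the second level on that basis set, going from B3LYP-D3(BJ)/def2-SVP to PBE0-D3(BJ)/def2-TZVP//B3LYP-D3(BJ)/def2-SVP, in electronic energy in the gas phase, lowers the barrier, counted from the reactant at its lowest located minimum, by 1.4 kcal/mol. For the third, going from B3LYP-D3(BJ)/def2-SVP to ωB97M-V/def2-TZVP//B3LYP-D3(BJ)/def2-SVP, in electronic energy in the gas phase, raises the barrier, counted from the reactant at its lowest located minimum, by 2.9 kcal/mol. Turning to the other basis set, going from B3LYP-D3(BJ)/def2-SVP to M06-2X/6-311+G(d,p)//B3LYP-D3(BJ)/def2-SVP, in electronic energy in the gas phase, raises the barrier, counted from the reactant at its lowest located minimum, by 2.3 kcal/mol. For the remaining level of that pair, going from B3LYP-D3(BJ)/def2-SVP to ωB97X-D/6-311+G(d,p)//B3LYP-D3(BJ)/def2-SVP, in electronic energy in the gas phase, raises the barrier, counted from the reactant at its lowest located minimum, by 3.5 kcal/mol.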